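The bonds to be made and broken are read from the drawn reaction, `CC(=O)[N-:7]/[N+:2](C)=[N:6]/C.[CH:4]#[CH:1]>>CC(=O)[N:7]1[N:2](C)[N:6](C)[CH:4]=[CH:1]1`: N6-C4 and N7-C1 form, and none breaks outright. As drawn, from left to right, this step is a 1,3-dipolar cycloaddition of an azimine to an alkyne. The azimine is an open chain of three nitrogen atoms, N7, N2 and N6. N7 is a terminal atom, bears the formal negative charge and carries the acetyl group through its carbonyl carbon. N2, the central atom, bears the formal positive charge, carries a methyl group and is joined to N6 by a double bond. N6, the other terminal atom, also carries a methyl group. The alkyne is acetylene, in which C4 and C1 are joined by a triple bond and each carbon carries one hydrogen. On the product side, N6-N2 drops to a single bond and C4-C1 drops to a double bond. The product is a neutral five-membered ring of N7, N2, N6, C4 and C1, in which the three nitrogen atoms stand in a row and the two carbon atoms complete the ring. The structures are the gas-phase ones throughout, and a solvent model is laid on them in single-point calculations; each barrier stands above the separated molecules; all barriers rest on electronic energies from B3LYP-D3(BJ)/def2-SVP. This step's barrier stands at 8.0 kcal/mol in the gas phase and at 11.5 kcal/mol in a conductor-like polarizable continuum model of acetonitrile: a change of +3.5 kcal/mol. In the class as counted, 406 steps, the shifts centre on a median of +3.6 kcal/mol, with eight of ten inside +1.4 kcal/mol to +5.9 kcal/mol; this step belongs to those counted and lies within that span. If a further step of this class is in question, add 3.6 kcal/mol to the value in the gas phase, and the result estimates that step's barrier in the conductor-like model of acetonitrile; the margin that goes with the estimate is 2.3 kcal/mol, the span's greatest distance from the median; that margin is on the change of medium alone; the margin of this class is larger than half of its median shift (2.3 kcal/mol against 3.6 kcal/mol): in eight of ten counted steps the barrier shifts the same way, by +1.4 kcal/mol at one end and +5.9 kcal/mol at the other. Taking this step as the case, 8.0 kcal/mol plus 3.6 kcal/mol is 11.6 kcal/mol; computed in the conductor-like model of acetonitrile, the barrier is 11.5 kcal/mol, and that leaves 0.1 kcal/mol, inside the margin; without the 3.6 kcal/mol of the rule the gap is 3.5 kcal/mol.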